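`C/[CH:5]=[CH:9]\N.[H]/N=[CH:6]/[O:3]C`

C6-C9, O3-C5 and C6-O3: those are the bonds to be made and broken, and you read them off `C/[CH:5]=[CH:9]\N.[H]/N=[CH:6]/[O:3]C>>[H]/N=[CH:6]/[C@H:9](N)[C@H:5](C)[O:3]C`. The class of this step gathers steps that start from two molecules, drawn from a public data set and recomputed alike, in each of which, as here, a carbon-carbon bond forms, a carbon-oxygen bond forms, a carbon-oxygen bond breaks and a carbon-carbon double bond becomes a single bond. Of a structure only the changing bonds, and which of them have an atom in common, decide on membership; 10 non-hydrogen atoms is the largest member's size.

What are the two molecules? One is an alkene with its double bond between C5 and C9. C5 carries a methyl group and a hydrogen, C9 carries an amino group and a hydrogen, and as drawn the methyl and amino groups stand on the same side of the double bond. The other molecule is built around C6, which has one hydrogen, a double bond to a nitrogen bearing hydrogen, and a single bond to O3; O3 carries a methyl group.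

What happens at C6? C6-O3 breaks and C6-C9 forms. And where does O3 end up? O3-C5 forms, and C9-C5 drops to a single bond. At the saddle point, C6, C9, C5 and O3 form a ring of four atoms.

What is new in the product, `[H]/N=[CH:6]/[C@H:9](N)[C@H:5](C)[O:3]C`? C6 now bears C9 where O3 stood, C9 bears C6 beside its amino group, and C5 bears the methoxy group beside its methyl group, with C9 and C5 each drawn as a stereocentre.

Barriers from the separated molecules, in electronic energy, in the gas phase, on geometries optimised at B3LYP-D3(BJ)/def2-SVP. 59.2 kcal/mol at B3LYP-D3(BJ)/def2-SVP, 63.9 kcal/mol at ωB97M-V/def2-TZVP: this step's barrier moves by +4.7 kcal/mol between the two. In its class, 179 steps computed alike, the same change comes to +5.3 kcal/mol in the median and to between +2.7 kcal/mol and +9.2 kcal/mol in eight of ten: this step lies inside that span. What to allow for on a next step of this class computed alike: 3.9 kcal/mol around the barrier at B3LYP-D3(BJ)/def2-SVP with the class's median added, as in eight of ten or more of these steps. This step's own two misses: 4.7 kcal/mol with nothing added, 0.6 kcal/mol with the median added (64.5 kcal/mol against 63.9 kcal/mol); the second is within the allowance. The 179 steps counted include this step.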